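`C=C[C:9](C(=O)OC)=[N+:5]=[N-:3].N#C[C:7]#[C:6]C#N`

I start with the ring. At the saddle point the reacting atoms C9, N5, N3, C6 and C7 form a ring of five atoms, with the ester carbonyl group s-trans to the C9-N5 bond. Let me see where they come from.

One molecule is `C=C[C:9](C(=O)OC)=[N+:5]=[N-:3]`. C9 carries a vinyl group and a methyl ester group, and it is tied to N5, which is tied to the terminal N3. As drawn, N5 bears the positive formal charge and N3 the negative one. The other molecule is `N#C[C:7]#[C:6]C#N`. C7 and C6 share a triple bond, and each holds a cyano group.

Now I join the ends. C9-C7 forms. N3-C6 forms. Two new bonds, and that gives `C=C[C@:9]1(C(=O)OC)[N:5]=[N:3][C:6](C#N)=[C:7]1C#N`. Inside, C9-N5 drops to a single bond. The triple bond C7-C6 is drawn as a double bond in the product. The formal charges are gone.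

I commit to that as the step. Its saddle point and the minima on both sides were optimised at B3LYP-D3(BJ)/def2-SVP. All other levels are single points on those geometries.

Now I need energies, and a convention for them: barriers are counted from the separated molecules; unless something else is named they are given in electronic energy, in the gas phase, at B3LYP-D3(BJ)/def2-SVP.

What is open? How does the barrier of this one step differ when I take another level? Which way, and by how much?

Shifts come before barriers. I take the other levels in the order of their names, three of them. In the calculation, going from B3LYP-D3(BJ)/def2-SVP to M06-2X/6-311+G(d,p)//B3LYP-D3(BJ)/def2-SVP, in electronic energy in the gas phase, raises the barrier, counted from the separated molecules, by 2.6 kcal/mol. Next in the order: going from B3LYP-D3(BJ)/def2-SVP to M06-2X/def2-TZVP//B3LYP-D3(BJ)/def2-SVP, in electronic energy in the gas phase, raises the barrier, counted from the separated molecules, by 4.8 kcal/mol. Then the remaining level: going from B3LYP-D3(BJ)/def2-SVP to PBE0-D3(BJ)/def2-TZVP//B3LYP-D3(BJ)/def2-SVP, in electronic energy in the gas phase, moves the barrier, counted from the separated molecules, by 0.7 kcal/mol, which counts as about the same.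

How high is the barrier itself at each level? I keep the same order, with the geometry's own level in front. The computed result: on the geometries optimised at B3LYP-D3(BJ)/def2-SVP, the saddle point's and those of the minima on both sides, the barrier in electronic energy above the separated molecules in the gas phase comes to 12.1 kcal/mol at B3LYP-D3(BJ)/def2-SVP, 14.6 kcal/mol at M06-2X/6-311+G(d,p), 16.8 kcal/mol at M06-2X/def2-TZVP and 12.8 kcal/mol at PBE0-D3(BJ)/def2-TZVP.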